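Which bonds have to be made and broken in `C/[CH:9]=[CH:8]/[CH:7]=[CH:4]\[C:3](Br)=[C:6]=O>>C[C@@H:9]1[CH:8]=[CH:7][CH:4]=[C:3](Br)[C:6]1=O`, and what barrier does this step have?

The step drawn here, read from left to right, is a six-electron ring closure of a dienylketene to a cyclohexa-2,4-dienone.

C6-C9 is the one bond that has to be made, and no bond has to be broken outright. Three double bonds each drop to a single bond: C8-C9, C4-C7 and C6-C3. C7-C8 and C3-C4 each rise to a double bond. In the open-chain reactant, the carbons run C9, C8, C7, C4, C3, C6, with C3 and C8 cis across C4-C7. C9 carries a methyl group and a hydrogen, C3 carries bromine, and C6 is the ketene carbon, bonded to oxygen. The product has a new six-membered carbon ring, in which C6 is a ketone carbon bonded to C3 and C9, and C9 is a tetrahedral stereocentre.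

Barriers from the reactant at its lowest located minimum, in electronic energy, in the gas phase, on geometries optimised at B3LYP-D3(BJ)/def2-SVP.

At B3LYP/def2-SVP this step's barrier is 8.5 kcal/mol, at B3LYP-D3(BJ)/def2-SVP 6.0 kcal/mol: a move by -2.5 kcal/mol.

Of its class 115 steps are computed alike: for them that move has a median of -2.0 kcal/mol, and eight of ten lie between -3.6 kcal/mol and -1.0 kcal/mol: this step lies inside that span.

What carries over to a next step computed alike is the barrier at B3LYP/def2-SVP plus the class's median, with an allowance of 1.6 kcal/mol, as an estimate of the barrier at B3LYP-D3(BJ)/def2-SVP: it held in eight of ten or more of these steps.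

Left as it stands, this step's 8.5 kcal/mol at B3LYP/def2-SVP lies 2.5 kcal/mol from its barrier at B3LYP-D3(BJ)/def2-SVP; the sum with the median, 6.5 kcal/mol, is 0.5 kcal/mol off, within the allowance.

This step belongs to the 115 steps counted.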